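A: The forecaster could see the structures, the bonds that change, the level and the medium, and it could see no number of the calculation. The step as drawn is `Cc1cc(NC(=O)c2cc([N+](=O)[O-])ccc2Cl)cc(-c2nc3ccccc3s2)[c:5]1[O-:3].[CH3:8][Br:9]>>Cc1cc(NC(=O)c2cc([N+](=O)[O-])ccc2Cl)cc(-c2nc3ccccc3s2)[c:5]1[O:3][CH3:8].[Br-:9]`.

B: What can be read off those structures?

A: O3 bears the formal negative charge and is bonded to ring carbon C5. The two ring carbons beside C5 carry a methyl group and a benzothiazolyl group. The ring also carries an amide nitrogen, and the amide's carbonyl carbon is bonded to a second benzene ring with a nitro group and a chlorine. C8 is a methyl carbon bearing Br9. O3-C8 forms and C8-Br9 breaks.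

A: The drawing shows a displacement of halide from an alkyl halide by an aryloxide.

B: How high would the forecaster put the barrier?

A: It reasoned that a methyl carbon and a good leaving group would keep the intrinsic demand small. It expected a bare anion to give a saddle point close in electronic energy to the separated partners. The forecaster thought the ring and the benzothiazolyl group would drain the charge on O3. It therefore expected the saddle point to lie slightly above the separated partners in electronic energy. It reasoned that joining two molecules into one would add a free-energy cost for lost entropy.

B: And what would it say of the two bonds at the transition state?

A: The forecaster reasoned that a weakly basic nucleophile would give a less early transition state than an alkoxide. It expected C8-Br9 to be stretched, and it expected O3-C8 to be still long beside the bond in the product ether.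

B: Now the calculation. What stands behind its energies?

A: OrbMol v2, a neural network potential, gave the geometries and energies. The zero is the separated molecules, the scale gas-phase free energy (298 K, 1 atm, low modes after Grimme), unless said otherwise.

B: How high is the climb?

A: The step has a barrier of 21.5 kcal/mol. The blind forecast of 13.0 kcal/mol for the barrier came out 8.5 kcal/mol too low. Only one starting conformer was followed.

B: What does the saddle point look like?

A: Bond orders (Wiberg) and charges are from GFN2-xTB. The geometry has an angle O3-C8-Br9 of 179° at the transition state. Its two reacting bonds show O3-C8 with a bond order of 0.35 at the transition state and C8-Br9 with a bond order of 0.54. The bond from oxygen to the ring shows C5-O3 with a bond order of 1.30.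

B: Which lengths go with those bond orders, beginning with the bond to the methyl carbon?

A: The product ether has O3-C8 at 1.45 Å at the product end of the path. The saddle point shows O3-C8 at 1.99 Å at the transition state. The forecast of 2.01 Å for O3-C8 came out 0.02 Å too long.

B: And the bond to bromine?

A: The bromomethane has C8-Br9 at 1.95 Å at the reactant end of the path. The saddle-point geometry carries C8-Br9 at 2.41 Å at the transition state. The forecast of 2.31 Å for C8-Br9 came out 0.10 Å too short. The potential was fitted to reproduce ωB97M-V/def2-TZVPD.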